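`FC(F)(F)/[CH:6]=[CH:9]/[CH:3]=[CH2:4].N#C/[CH:8]=[CH:5]/Cl`

The question is what the group on C6 of the diene does to the barrier when a trifluoromethyl group is set against a methyl group in the cycloaddition of each diene with `N#C/[CH:8]=[CH:5]/Cl`.

The diene `[CH2:4]=[CH:3]/[CH:9]=[CH:6]/C(F)(F)F` carries the trifluoromethyl group on C6, and the diene `[CH2:4]=[CH:3]/[CH:9]=[CH:6]/C` carries a methyl group at the same place. C6 is one end of the diene, and the other end, C4, is a methylene end. The alkene has a chlorine atom on C5 and a cyano group on C8. Two bonds form, C4-C8 and C6-C5, and they close a ring of six atoms. The group that varies therefore sits directly on an atom that forms a new bond, facing the carbon that bears the chlorine.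

The forecaster reasoned that the cyano group and the chlorine would pull density out of the alkene. It reasoned that whatever raised the filled orbital of the diene would lower the barrier. A methyl group should push density into the diene and raise that orbital. A trifluoromethyl group should draw density away and lower it. The forecaster also expected the trifluoromethyl group to add a cost through its size, close to the chlorine on C5. The forecaster concluded that both effects would point the same way. It expected the methyl member to have the lower barrier and guessed the size of the gap.

Barriers are counted from the separated molecules; unless something else is named they are given in electronic energy, in the gas phase, at ωB97M-V/def2-TZVP//B3LYP-D3(BJ)/def2-SVP. The blind forecast that the methyl member would have the lower barrier holds: the barrier in electronic energy above the separated molecules at ωB97M-V/def2-TZVP//B3LYP-D3(BJ)/def2-SVP in the gas phase for the methyl member, 19.4 kcal/mol, is lower than that for the trifluoromethyl member, 21.4 kcal/mol. For the size of the difference, the blind forecast of 3.0 kcal/mol for the gap by which the methyl member would lie below the other, both barriers taken in electronic energy above the separated molecules at ωB97M-V/def2-TZVP//B3LYP-D3(BJ)/def2-SVP in the gas phase, came out 1.0 kcal/mol too large, which counts as a hit. With the trifluoromethyl group on C6, the barrier in electronic energy above the separated molecules at ωB97M-V/def2-TZVP//B3LYP-D3(BJ)/def2-SVP in the gas phase of the trifluoromethyl member lies 2.0 kcal/mol above that of the methyl member.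

The transition states come next, and the bond orders are of Wiberg's kind, in the IAO basis and the charges are IAO charges, at B3LYP-D3(BJ)/def2-SVP. The transition state is early in both members. Of the two forming bonds, C6-C5 is the one on the substituted carbon, and C4-C8 is its partner at the other end of the diene. C6-C5 and C4-C8 are about equally far along at the transition state of the methyl member, and C6-C5 and C4-C8 are about equally far along at the transition state of the trifluoromethyl member.

The atom that carries the varied group is C6 itself, and there the charge on C6 at the transition state of the methyl member, -0.09 e, is more positive than that at the transition state of the trifluoromethyl member, -0.19 e. For the other reacting carbons and the overall progress, the two members are about the same in the mean share of their change in bond order that the two forming bonds have made, the charge on C4, the charge on C8, the charge on C5 and the synchronicity, all at the transition state.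

The step ends in the products `N#C[C@H:8]1[CH2:4][CH:3]=[CH:9][C@@H:6](C(F)(F)F)[C@@H:5]1Cl` and `C[C@@H:6]1[CH:9]=[CH:3][CH2:4][C@H:8](C#N)[C@H:5]1Cl`, each with C3-C9 as the double bond of the new ring. The reaction energy in electronic energy between the separate, relaxed molecules of the two sides at ωB97M-V/def2-TZVP//B3LYP-D3(BJ)/def2-SVP in the gas phase for the trifluoromethyl member, -46.0 kcal/mol, is higher than that for the methyl member, -47.6 kcal/mol. The pair also has a second set of barriers, and the barrier in electronic energy above the separated molecules at B3LYP-D3(BJ)/def2-SVP in the gas phase for the trifluoromethyl member, 14.8 kcal/mol, is higher than that for the methyl member, 13.3 kcal/mol.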